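Let me read the drawn step: `[c:8]1(nsc(c1)C1CCNCC1)[O-:5].c1c(ccc(c1)[CH2:4][Br:1])F>>C1NCCC(C1)c1sn[c:8](c1)[O:5][CH2:4]c1ccc(F)cc1.[Br-:1]`.

The forecaster thought first of O5 as the attacker. It pictured O5 coming in at the back of C4, with bromide leaving on the opposite side.

As drawn, the step is a halide displacement at carbon by an aryloxide.

Now the drawing itself. The ring of the substrate has five members, with sulfur and nitrogen side by side. C8 carries O5, and O5 bears the negative charge. In the fluorobenzyl bromide, C4 stands between the benzene ring and Br1. Two bonds matter to me. O5-C4 forms. C4-Br1 breaks. I commit to that reading and move on.

The forecaster reasoned that the negative charge was spread over O5, the ring nitrogen and the ring carbons. It judged that O5 would be a moderate nucleophile. The forecaster thought the electron-poor ring would lower the basicity further. At the other partner, the benzene ring should help C4 through overlap with the breaking and forming bonds. Bromide should be a good leaving group. The forecaster argued that the barrier would have to pay for lost electrostatic binding. It would also have to pay for reorganizing the delocalized charge. The forecaster concluded with one figure for the barrier. The forecaster expected C4-Br1 to be stretched at the transition state. The forecaster expected O5-C4 to be long there.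

Now I turn to the calculation.

A neural network potential named OrbMol v2 gave both energies and geometries.

The measure is gas-phase free energy (low modes after Grimme, at 298 K and 1 atm), from the partners' complex, where nothing else is named.

How high is this step? The computation yields a barrier of 11.0 kcal/mol. The blind forecast of 9.0 kcal/mol for the barrier proved 2.0 kcal/mol too low. The path was traced from a single initial conformer.

I take the breaking bond next. I read C4-Br1 measuring 1.99 Å at the start of the path. Next comes C4-Br1 measuring 2.46 Å at the saddle point. The forecast of 2.30 Å for C4-Br1 lay 0.16 Å too short.

How far have the bonds changed in that one picture? Charges and Wiberg bond orders are those of GFN2-xTB. I find a C4-Br1 bond order of 0.49 at the transition state and an O5-C4 bond order of 0.27. On the ring side of the oxygen I find an O5-C8 bond order of 1.33.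

Now the forming bond. I read O5-C4 measuring 1.44 Å at the product end. Then comes O5-C4 measuring 2.09 Å at the transition state. The forecast of 2.03 Å for O5-C4 came out 0.06 Å too short. The potential approximates ωB97M-V/def2-TZVPD.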